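`C/[N+:9]([CH2-:2])=[CH:7]/[C:1](C)=[O:4].Cl[C:6]#[CH:10]`

Notes to self, starting with the drawings. C7 is a reacting atom, and it carries the group that varies. In the acetyl member, C7 holds the carbonyl carbon C1, with O4 on C1 and a methyl group beside it: `C/[N+:9]([CH2-:2])=[CH:7]/[C:1](C)=[O:4].Cl[C:6]#[CH:10]>>C[N:9]1[CH2:2][C:6](Cl)=[CH:10][C@H:7]1[C:1](C)=[O:4]`. In the vinyl member, the ylide is `C=C/[CH:7]=[N+:9](\[CH2-:2])C`, and a vinyl group stands on C7. Everything else matches. Each ylide has the methylene carbon C2 at its other end, and N9 carries a methyl group. The partner in both is `[CH:10]#[C:6]Cl`, with chlorine on C6 and hydrogen on C10. Two bonds form, C7-C10 and C2-C6. The product ring has five atoms.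

The forecaster reasoned that the acetyl group would delocalize the ylide's negative character into O4. It expected a stabilized separated dipole and a lowered donor orbital. The forecaster thought C7 would have to give up that conjugation as it bent toward C10. That would mean a larger distortion penalty and a weaker orbital interaction. The vinyl group should be a much weaker sink and should mildly raise the donor orbital. The forecaster thought C7 would then be more available and less reluctant to pyramidalize. Less should have to be surrendered on the way to the ring. The forecaster expected the vinyl member to have the lower barrier, and it guessed a size for the gap.

The setting, unless another is named: electronic energy, ωB97M-V/def2-TZVP//B3LYP-D3(BJ)/def2-SVP, the gas phase, with a barrier measured from the separated molecules. The blind forecast that the vinyl member would have the lower barrier holds: the barrier in electronic energy above the separated molecules at ωB97M-V/def2-TZVP//B3LYP-D3(BJ)/def2-SVP in the gas phase for the vinyl member, 0.7 kcal/mol, is lower than that for the acetyl member, 6.0 kcal/mol. On the size of the gap, the blind forecast of 3.0 kcal/mol for the gap by which the vinyl member would lie below the other, both barriers taken in electronic energy above the separated molecules at ωB97M-V/def2-TZVP//B3LYP-D3(BJ)/def2-SVP in the gas phase, came out 2.3 kcal/mol too small. Going from the acetyl group to the vinyl group on C7, the barrier in electronic energy above the separated molecules at ωB97M-V/def2-TZVP//B3LYP-D3(BJ)/def2-SVP in the gas phase of the vinyl member lies 5.3 kcal/mol below that of the acetyl member.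

Now the two transition states. The group stands on C7. The next bond to ask about is C7-C10, and then C2-C6. By bond order is meant the Wiberg bond order in the IAO basis, at B3LYP-D3(BJ)/def2-SVP. The two members are about the same in the mean share of their change in bond order that the two forming bonds have made, the share of its change in bond order that C7-C10 has made, the share of its change in bond order that C2-C6 has made and the synchronicity, all at the transition state. As for the place on the path, the transition state is early in both members.

Where the step ends, the reaction energy in electronic energy between the separate, relaxed molecules of the two sides at ωB97M-V/def2-TZVP//B3LYP-D3(BJ)/def2-SVP in the gas phase for the vinyl member, -90.0 kcal/mol, is lower than that for the acetyl member, -78.7 kcal/mol. Back to the barriers once again, where the barrier in electronic energy above the separated molecules at B3LYP-D3(BJ)/def2-SVP in the gas phase for the vinyl member, -1.4 kcal/mol, is lower than that for the acetyl member, 2.8 kcal/mol.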